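I begin with what is drawn. The reactant is `[H]/N=[C:7](\[NH:2][C:3](=C)N)[N:8](C)C`. C7 is the hub: it carries an imine nitrogen, the amino nitrogen N2 and the dimethylated nitrogen N8. N2 bears one hydrogen and is bonded to C3. C3 itself carries a terminal methylene group through a double bond, and an amino group. N8 has two methyl groups and C7 as neighbours.

Now the product, `[H]/N=[C:7](\[NH-:2])[N+:8](C)(C)[C:3](=C)N`. C3 sits on N8, which has four carbon neighbours and a formal positive charge. N2 keeps its hydrogen and C7, and is drawn with a formal negative charge. So N8-C3 forms and N2-C3 breaks. The reacting atoms N2, C7, N8 and C3 make a ring of four at the saddle point. I commit to that: one carbon handed between two nitrogens on the same carbon.

What would one expect from the structures alone? The forecaster reasoned that the migrating carbon is a poor electrophile, so that the arrangement of four centres would have to be tight. It reasoned that overlap for the migrating group should be poor in such a ring. The forecaster judged that nothing in the molecule would stabilise the separated charges of the product well, so the product should lie high above the reactant. The forecaster inferred that the transition state should look like the product. It pictured the lone pair of N8 attacking C3 while N2 departs as an incipient anion. The new bond was expected to be the shorter of the two and the further along in bond order. From all three reasons the forecaster expected a large barrier.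

Now the geometry at the saddle point. The calculation gives N8-C3 at 1.78 Å and N2-C3 at 1.80 Å at the transition state. On the new bond: the forecast of 1.95 Å for N8-C3 was 0.17 Å too long. On the old bond: the forecast of 2.05 Å for N2-C3 was 0.25 Å too long.

How far has each bond come? I need a definition: the bond orders are of Wiberg's kind, in the IAO basis and the charges are IAO charges, at B3LYP-D3(BJ)/def2-SVP on the data set's geometries. The calculation gives an N8-C3 bond order of 0.58 at the transition state and an N2-C3 bond order of 0.52. In shares of the change: N8-C3 has made 62% of its change in bond order, and N2-C3 has made 49% of its change in bond order. On the two changing bonds: the blind forecast that N8-C3 would be further along than N2-C3 at the transition state has the numbers leaning in its favour: they put N8-C3 ahead, though not by enough on every measure for a firm call. On where the transition state stands between the two sides: the saddle point is central.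

Where does the charge sit? The calculation finds a charge of -0.49 e on N2 at the transition state and a charge of -0.04 e on N8. The neighbouring bond to the hub shows an N2-C7 bond order of 1.33.

Now the energies, and a convention comes with them: unless something else is named, an energy here is an electronic energy at B3LYP-D3/TZVP in the gas phase, and a barrier is counted from the reactant as the data set optimised it on its own. The RGD1 data set gives the energies, at B3LYP-D3/TZVP; ours, on the set's geometries, are the bond orders and charges, at B3LYP-D3(BJ)/def2-SVP; the set assigned the saddle point to this reaction with a trained classifier, and it reports no path followed from it at a DFT level. How high is the climb? The calculation gives a barrier of 62.5 kcal/mol in electronic energy at B3LYP-D3/TZVP in the gas phase (above the reactant as the data set optimised it on its own). On the barrier: the blind forecast of 55.0 kcal/mol for the barrier in electronic energy at B3LYP-D3/TZVP in the gas phase (above the reactant as the data set optimised it on its own) was 7.5 kcal/mol too low. How do the two sides compare? The calculation gives a 34.7 kcal/mol reaction energy in electronic energy at B3LYP-D3/TZVP in the gas phase (between the molecules of the two sides, each as the data set optimised it on its own). For the way back the calculation gives a 27.8 kcal/mol reverse barrier in electronic energy at B3LYP-D3/TZVP in the gas phase (above the product as the data set optimised it on its own).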